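`C[S@+:8]([CH2-:3])[CH2:5][CH2:2]C#N`

Your eye goes to a ring of five reacting atoms, C3, S8, C5, C2 and H2, in this step: `C[S@+:8]([CH2-:3])[CH2:5][CH2:2]C#N>>C[S:8][CH3:3].N#C[CH:2]=[CH2:5]`. As drawn, from left to right, this step is an alpha',beta elimination of a free sulfonium ylide over five centres, the ylide carbon taking the beta hydrogen, giving an alkene and a sulfide.

What do you have on the left? One molecule, `[CH2-:3][S@@+:8](C)[CH2:5][CH2:2]C#N`, a sulfonium ylide: S8 bears the formal positive charge, and C3, a methylene end, bears the formal negative charge. What sits on the carbon that holds H2? The cyano group, on C2. What do you have on the right? Two molecules: the sulfide `C[S:8][CH3:3]`, which is dimethyl sulfide, and the alkene `[CH2:5]=[CH:2]C#N`, which is acrylonitrile. Neither carries a formal charge. Which bond is new? C3-H2 forms, and C3 becomes a methyl carbon of the sulfide. Which bonds are gone? C2-H2 and C5-S8 break, and S8 leaves with the sulfide. What becomes of C2 and C5? C2-C5 rises to a double bond, and these two atoms are the alkene carbons of acrylonitrile.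

Both reaction energies are taken between the separate, relaxed molecules of the two sides, the reactant side's energy being taken off the product side's; the class is one in which one molecule becomes two; geometries, harmonic frequencies and energies are all computed at B3LYP-D3(BJ)/def2-SVP in the gas phase; each species counts as an ideal gas at 1 atm, 298.15 K. For this step the calculation gives a reaction energy of -31.1 kcal/mol in electronic energy and of -43.9 kcal/mol in free energy: its correction is -12.8 kcal/mol. The entropy term alone comes to -11.9 kcal/mol: two molecules move and turn freely where one did, and what was vibration is now free motion; beside the entropy term stands -0.9 kcal/mol of zero-point energy and thermal enthalpy. For the 8,144 computed steps of whatever class in which one molecule becomes two, the largest with 24 non-hydrogen atoms, the middle one of the corrections is -15.1 kcal/mol; four in five stay between -17.1 kcal/mol and -13.3 kcal/mol; without a class to go by, the estimate is the electronic reaction energy less 15.1 kcal/mol, give or take 2.0 kcal/mol. That margin comes from the steps counted, most of which lose a small molecule, and does not hold for every class: many steps that split a molecule take off about 18 kcal/mol. Counting this class alone, 50 steps give a median correction of -12.9 kcal/mol, four in five between -13.6 kcal/mol and -11.8 kcal/mol; the step told here stands inside that range. Knowing the class sharpens the estimate: take 12.9 kcal/mol off the electronic reaction energy of a further step to reach the one in free energy, margin 1.1 kcal/mol (how far that range reaches from its median); the margins told here describe the correction's spread, not the reaction energy's accuracy. On this step the coarser rule gives -46.2 kcal/mol against -43.9 kcal/mol computed: 2.3 kcal/mol apart, outside the coarser rule's margin of 2.0 kcal/mol. With the class known, -31.1 kcal/mol less 12.9 kcal/mol comes to -44.0 kcal/mol, which leaves 0.1 kcal/mol to the computed -43.9 kcal/mol, inside the class's margin of 1.1 kcal/mol; the nearer estimate is the class's.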